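`C/[N+:2]([O-:3])=[CH:4]/c1cccc(C#N)c1.[CH:7]#[CH:9]>>C[N:2]1[O:3][CH:9]=[CH:7][C@@H:4]1c1cccc(C#N)c1`

`CC(=O)/[CH:4]=[N+:2](/C)[O-:3].[CH:7]#[CH:9]>>CC(=O)[C@@H:4]1[N:2](C)[O:3][CH:9]=[CH:7]1`

Each of the two reactions drawn here, read from left to right, is a 1,3-dipolar cycloaddition of a nitrone to an alkyne.

What stays the same in both reactions is the reacting core. The 3-cyanophenyl member and the acetyl member each join ethyne, whose two carbons are C7 and C9, to a nitrone in which C4 is double-bonded to N2. In that nitrone, N2 carries a methyl group and a formal positive charge, and O3, bonded to N2, carries a formal negative charge. In each reaction two bonds form, C4-C7 and O3-C9, and no bond breaks in the drawing. C4-N2 drops to a single bond, and C7-C9, a triple bond in ethyne, stands as a double bond in the product. The one group that is changed sits directly on C4, an atom that gains a bond; C4 also bears one hydrogen. In the 3-cyanophenyl member, that group is a benzene ring joined to C4 through one ring carbon, with the cyano group meta to that carbon. In the acetyl member, it is a carbonyl carbon joined to C4, which bears a methyl group and a doubly bonded oxygen. Each product is a neutral ring of five atoms, running N2, O3, C9, C7, C4, with the methyl group on N2 and the varied group on C4.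

The zero of both barriers is the separated molecules; both media use one set of geometries, optimised in the gas phase; all barriers here are electronic energies from one level, B3LYP-D3(BJ)/def2-SVP; which barrier is the lower is said only for gaps over 1.0 kcal/mol.

In the gas phase the barrier is 11.4 kcal/mol for the 3-cyanophenyl member and 8.6 kcal/mol for the acetyl member: the two lie 2.8 kcal/mol apart, and the acetyl member has the lower barrier.

The 3-cyanophenyl member comes to a barrier of 15.0 kcal/mol in a conductor-like polarizable continuum model of acetonitrile, the acetyl member to one of 12.5 kcal/mol; between the two lies a gap of 2.5 kcal/mol, the acetyl member being the lower.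

Set against the gas phase, the conductor-like model of acetonitrile moves the 3-cyanophenyl member's barrier by +3.6 kcal/mol and the acetyl member's by +3.9 kcal/mol; the gap between the two, counted as the acetyl member's barrier less the 3-cyanophenyl member's, changes from -2.8 kcal/mol to -2.5 kcal/mol, by 0.3 kcal/mol.

Over 438 counted pairs, made of 420 reactions of this class, a single barrier moves by a median of 4.0 kcal/mol, the gap of a pair by a median of 0.4 kcal/mol, signs left aside; eight of ten gaps stay within 0.9 kcal/mol; of the 285 pairs whose gap is called in the gas phase, the order in the conductor-like model of acetonitrile is the same in 244, the reverse in 2 and too close to call in 39; this pair is among those counted.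

With a further pair of the class in view, the gap in the conductor-like model of acetonitrile is estimated as the gap in the gas phase, plus or minus 0.9 kcal/mol in eight cases of ten; against a gap's 0.4 kcal/mol, a barrier's own median move is 4.0 kcal/mol: twice as much or more; these numbers leave aside how near the continuum model comes to the truth.

This pair's gap moves by 0.3 kcal/mol, within the allowance of 0.9 kcal/mol; the order of the two holds, with the acetyl member the lower in the gas phase as in the conductor-like model of acetonitrile.

How often such an estimate holds was counted on some computed cases of the class; for further cases it may hold less often.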